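What the forecaster had in hand was the drawing, the list of bonds that change, the level and the medium; what it lacked was any number from the calculation. The drawing is this: `C[C:3](=[N:6][CH2:8][CH2:2]O)[CH3:1]>>O[CH3:2].C[C:3]([N:6]=[CH2:8])=[CH2:1]`. On the left sits one molecule, an imine. C3 carries two methyl groups and is double-bonded to N6. N6 leads on through C8 to C2, and C2 carries the hydroxyl group. One of the methyl groups is C1, and H1 is one of its hydrogens. Reading across, C1-H1 breaks, C2-H1 forms and C2-C8 breaks, all in the same step. C1-C3 rises to a double bond, C3-N6 drops to a single bond, and C8-N6 rises to a double bond. C2 leaves with its hydroxyl group and H1 as methanol. The reacting atoms H1, C1, C3, N6, C8 and C2 form a ring of six atoms at the transition state.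

The forecaster reasoned that the hydrogen shift and the carbon-carbon cleavage must go together through this ring. It expected that joint motion to set the height of the barrier. It thought the hydroxyl group on C2 would help a little. It also thought the ring nitrogen would make the step somewhat easier to reach than an all-carbon version. The forecaster judged the step to be uphill, with a sigma bond traded for a pi bond. It reasoned that an uphill step should have a transition state resembling the products. It concluded that this transition state would be late. It expected C2-C8 to be well stretched at that point. It expected H1 to stand clearly detached from C1 and closer to the midpoint between C1 and C2.

Now the energy. Barriers are counted from the minimum at the reactant end of the path; unless something else is named they are given in electronic energy, in the gas phase, at ωB97M-V/def2-TZVP//B3LYP-D3(BJ)/def2-SVP. The overall change comes with a reaction energy of 27.6 kcal/mol in electronic energy between the minima at the two ends of the path at ωB97M-V/def2-TZVP//B3LYP-D3(BJ)/def2-SVP in the gas phase. Then the climb to the saddle point, the figure I look for before I heat anything. The calculation gives a barrier in electronic energy above the minimum at the reactant end of the path at ωB97M-V/def2-TZVP//B3LYP-D3(BJ)/def2-SVP in the gas phase that comes to 84.7 kcal/mol. The blind forecast of 52.0 kcal/mol for the barrier in electronic energy above the minimum at the reactant end of the path at ωB97M-V/def2-TZVP//B3LYP-D3(BJ)/def2-SVP in the gas phase lies 32.7 kcal/mol under the calculated value.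

Next, the hydrogen in transit. The path opens with C1-H1 measuring 1.10 Å at the reactant end of the path, and the saddle point has C1-H1 measuring 1.32 Å at the transition state. The forecast of 1.35 Å for C1-H1 is 0.03 Å longer than the calculated value and counts as a hit. The receiving carbon has C2-H1 measuring 1.47 Å, set against C2-H1 measuring 1.11 Å at the product end of the path. C2-H1 at the transition state, 1.47 Å, is longer than C1-H1, 1.32 Å.

The carbon-carbon bond is the other one to look at. The optimised structure at the start has C2-C8 measuring 1.53 Å at the reactant end of the path, and the saddle point has C2-C8 measuring 2.45 Å at the transition state. The forecast of 2.10 Å for C2-C8 is 0.35 Å shorter than the calculated value.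

Lengths are one view of the bonding, and bond orders and charges are another. The bond orders are of Wiberg's kind, in the IAO basis and the charges are IAO charges, at B3LYP-D3(BJ)/def2-SVP. The three bonds that form or break show a C2-H1 bond order of 0.40 at the transition state, a C1-H1 bond order of 0.52 and a C2-C8 bond order of 0.31. The bond order of C2-C8 at the transition state, 0.31, is smaller than that of C1-H1, 0.52. The other three ring bonds show a C1-C3 bond order of 1.31 at the transition state, a C3-N6 bond order of 1.42 and a C8-N6 bond order of 1.54.

Charges are worth reading in pairs. The moving hydrogen has a charge of 0.13 e on H1 at the reactant end of the path and then a charge of 0.15 e on H1 at the transition state. The methyl carbon it leaves has a charge of -0.43 e on C1 at the reactant end of the path and then a charge of -0.40 e on C1 at the transition state.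

How far has each bond come? C2-H1 stands at 42% of its change in bond order, and C1-H1 stands at 46% of its change in bond order. C1-H1 and C2-H1 are about equally far along at the transition state. For the carbon-carbon bond, C2-C8 stands at 68% of its change in bond order at the transition state. At the transition state, C1-H1 is less advanced than C2-C8, and at the transition state, C2-H1 is less advanced than C2-C8. Along the path the bonds change in one stage. On average the three forming and breaking bonds stand at 52% of their change in bond order at the transition state. The blind forecast that the transition state would be late does not hold: the saddle point is central.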